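Two new bonds have to be made in `C/[N+:4]([CH2-:6])=[CH:5]/C#N.C1CC1[C:9]#[CH:8]>>C[N:4]1[CH2:6][C:9](C2CC2)=[CH:8][C@@H:5]1C#N`: C5-C8 and C6-C9. As drawn, from left to right, this step is a 1,3-dipolar cycloaddition of an azomethine ylide to an alkyne. As with any pair of starting materials, I look at the partners one at a time. The azomethine ylide `[CH2-:6]/[N+:4](C)=[CH:5]\C#N` is a chain of three atoms, C5, N4 and C6, with N4 in the middle. N4 carries the formal plus charge and a methyl group, and it has a double bond to C5. C6 is a methylene end with two hydrogens and the formal minus charge. C5 carries one hydrogen and a cyano group. The other partner is the alkyne `[CH:8]#[C:9]C1CC1`. Its triple bond runs between C8 and C9. C8 is the terminal carbon and carries one hydrogen, while C9 carries a cyclopropyl group.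

Now match the ends as the labels give them. C5, the carbon with the cyano group, bonds to C8, the carbon with the hydrogen. C6, the methylene end, bonds to C9, the carbon with the cyclopropyl group. The two alkyne carbons stay joined: C8-C9 drops to a double bond, while N4-C5 drops to a single bond, and no bond breaks outright in this step.

The product `C[N:4]1[CH2:6][C:9](C2CC2)=[CH:8][C@@H:5]1C#N` holds a five-membered ring with one nitrogen in it. Walking round that ring gives N4, C6, C9, C8, C5 and back to N4. N4 is now a neutral ring nitrogen that still carries its methyl group, and both formal charges are gone. C6 stands as a ring methylene between N4 and C9. The ring double bond lies between C8 and C9, with the hydrogen still on C8 and the cyclopropyl group still on C9. C5 holds four different things, namely hydrogen, the cyano group, N4 and C8, and it is a stereocentre in the drawn product. The cyano group and the cyclopropyl group come through the step unchanged, and C8 stands in the ring between the two carbons that bear them.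

How far a bond has come means the share that it has made of its change in Wiberg bond order between the path's two ends; energies are electronic, at B3LYP-D3(BJ)/def2-SVP, in the gas phase, counted from the complex of the two partners. The barrier comes to 8.1 kcal/mol, the reaction energy to -66.7 kcal/mol. The saddle point has C5-C8 at 2.48 Å (bond order 0.22) and C6-C9 at 2.33 Å (bond order 0.26). There the two forming bonds have come 23% of their way on the mean; in its class, 123 steps computed alike, the median is 21% and eight of ten lie between 15% and 23%: this step lies at the upper edge of that span. Cut in two at their median reaction energy, -67.2 kcal/mol, these steps part so: the more downhill half has its saddle points at a median of 19%, the other half at 22%: in this class the bonds have come less far at the saddle points of the more downhill steps; this step is of the less downhill half. From class to class: of the 87 classes computed alike, the third whose median reaction energies are the most downhill (-107.9 kcal/mol to -31.5 kcal/mol) has its classes' saddle points at a median of 27%, the middle third 39%, the third at the uphill end (-9.5 kcal/mol to +39.7 kcal/mol) 51%; this step's class, at -67.2 kcal/mol, is of the first third; for related steps textbooks know this direction, the more downhill the earlier the saddle point, as the Hammond postulate.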